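I start with what is drawn. The diene is `[cH:6]1[cH:9][cH:4]o[cH:1]1`, a ring of five atoms with one oxygen. C4 and C1 both sit next to that oxygen. C9 and C6 lie between them. The other partner is `C/[CH:2]=[CH:8]/C=O`. C2 carries a methyl group. C8 carries the aldehyde group.

Now the bonds. C4-C2 forms. C1-C8 forms. C9-C6 rises to a double bond. C4-C9 drops to a single bond, and C6-C1 drops to a single bond. C2-C8 drops to a single bond. At the transition state the reacting atoms form a ring of six atoms. The path I look at is endo, with the enal s-cis. The product is `C[C@@H:2]1[C@@H:8](C=O)[C@H:1]2[CH:6]=[CH:9][C@@H:4]1O2`, with the oxygen bridging C4 and C1.

How high is the climb, judged from the structures alone? The forecaster reasoned that the conjugated aldehyde group activates the alkene. It reasoned that the methyl group works against this by giving electron density to the alkene. The barrier should then lie somewhat above that of an enal without the methyl group. For the reaction energy, the forecaster reasoned that two sigma bonds replace two pi bonds. It expected the release to be cut back by the loss of the special stabilisation of the five-membered ring.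

I need an energy now, and a convention comes with it: the level is ωB97M-V/def2-TZVP//B3LYP-D3(BJ)/def2-SVP in the gas phase and the energies are given in electronic energy, unless something else is named; a barrier is counted from the separated molecules. For the saddle point I get a 20.9 kcal/mol barrier in electronic energy above the separated molecules at ωB97M-V/def2-TZVP//B3LYP-D3(BJ)/def2-SVP in the gas phase. On the barrier, the blind forecast of 19.0 kcal/mol for the barrier in electronic energy above the separated molecules at ωB97M-V/def2-TZVP//B3LYP-D3(BJ)/def2-SVP in the gas phase came out 1.9 kcal/mol too low, which counts as a hit. Across the step, the two sides are separated by a reaction energy of -8.9 kcal/mol in electronic energy between the separate, relaxed molecules of the two sides at ωB97M-V/def2-TZVP//B3LYP-D3(BJ)/def2-SVP in the gas phase. The blind forecast of -12.0 kcal/mol for the reaction energy in electronic energy between the separate, relaxed molecules of the two sides at ωB97M-V/def2-TZVP//B3LYP-D3(BJ)/def2-SVP in the gas phase came out 3.1 kcal/mol too low.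

That is one number for the barrier. I keep the geometries and change the level. Side by side, the barrier in electronic energy above the separated molecules in the gas phase, always with the saddle point and the minima on both sides as optimised at B3LYP-D3(BJ)/def2-SVP, comes to 16.3 kcal/mol at B3LYP-D3(BJ)/def2-SVP, 20.3 kcal/mol at B3LYP-D3(BJ)/def2-TZVP, 20.6 kcal/mol at ωB97X-D/6-311+G(d,p), 22.5 kcal/mol at ωB97X-D/def2-TZVP and 20.9 kcal/mol at ωB97M-V/def2-TZVP. I take each shift against the geometry's own level. With the same functional, in electronic energy in the gas phase, the change from B3LYP-D3(BJ)/def2-SVP to B3LYP-D3(BJ)/def2-TZVP//B3LYP-D3(BJ)/def2-SVP raises the barrier, counted from the separated molecules, by 4.0 kcal/mol. Next, in electronic energy in the gas phase, the change from B3LYP-D3(BJ)/def2-SVP to ωB97X-D/6-311+G(d,p)//B3LYP-D3(BJ)/def2-SVP raises the barrier, counted from the separated molecules, by 4.3 kcal/mol. Then, in electronic energy in the gas phase, the change from B3LYP-D3(BJ)/def2-SVP to ωB97X-D/def2-TZVP//B3LYP-D3(BJ)/def2-SVP raises the barrier, counted from the separated molecules, by 6.2 kcal/mol.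

The medium comes at the end. For toluene, going from the gas phase to a conductor-like polarizable continuum model of toluene at B3LYP-D3(BJ)/def2-SVP, in electronic energy, moves the barrier, counted from the separated molecules, by 0.2 kcal/mol, which counts as about the same. In the other model of it, going from the gas phase to the SMD (solvation model based on density) continuum model of toluene at B3LYP-D3(BJ)/def2-SVP, in electronic energy, moves the barrier, counted from the separated molecules, by 0.5 kcal/mol, which counts as about the same. For acetonitrile, going from the gas phase to a conductor-like polarizable continuum model of acetonitrile at B3LYP-D3(BJ)/def2-SVP, in electronic energy, moves the barrier, counted from the separated molecules, by 0.3 kcal/mol, which counts as about the same. And finally, going from the gas phase to the SMD (solvation model based on density) continuum model of acetonitrile at B3LYP-D3(BJ)/def2-SVP, in electronic energy, moves the barrier, counted from the separated molecules, by 0.3 kcal/mol, which counts as about the same.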